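`NC(=O)[CH:8]=[CH2:10].Fc1c(F)c(F)c([C:2](=[O:9])[O:5][OH:4])c(F)c1F`

What happens to this oxygen transfer when the group on C8 is changed from carbamoyl to methoxymethyl?

Let us start with the drawing, because a great deal can be read off it. The carbamoyl member is `NC(=O)[CH:8]=[CH2:10].Fc1c(F)c(F)c([C:2](=[O:9])[O:5][OH:4])c(F)c1F>>NC(=O)[C@H:8]1[CH2:10][O:4]1.Fc1c(F)c(F)c([C:2]([OH:9])=[O:5])c(F)c1F`. The methoxymethyl member has the alkene `COC[CH:8]=[CH2:10]` in its place, and the oxidant is the same in both. C8 and C10 are the two alkene carbons, and O4 is the peroxide oxygen that carries H4. In both reactions C10-O4, C8-O4 and H4-O9 form, while O4-H4 and O4-O5 break. The varied group is bonded to C8, one of the two atoms that take up O4. C10 is a methylene end in both members. In the carbamoyl member the carbonyl carbon of the amide is bonded directly to C8. In the methoxymethyl member a saturated carbon stands between C8 and the ether oxygen.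

The forecaster reasoned from these structures that the peracid would act as an electrophile. It expected the amide carbonyl to pull density out of the double bond and to make attack by the oxygen harder. The ether oxygen should leave the alkene close to a plain one, with the saturated carbon between them. The forecaster concluded that the methoxymethyl member would have the lower barrier and would lie below the other by a definite gap.

Now for the energies: the level is ωB97M-V/def2-TZVP//B3LYP-D3(BJ)/def2-SVP in the gas phase and the energies are given in electronic energy, unless something else is named; a barrier is counted from the separated molecules. On the direction, the blind forecast that the methoxymethyl member would have the lower barrier holds: the barrier in electronic energy above the separated molecules at ωB97M-V/def2-TZVP//B3LYP-D3(BJ)/def2-SVP in the gas phase for the carbamoyl member, 23.0 kcal/mol, is higher than that for the methoxymethyl member, 20.3 kcal/mol. The blind forecast of 3.5 kcal/mol for the gap by which the methoxymethyl member would lie below the other, both barriers taken in electronic energy above the separated molecules at ωB97M-V/def2-TZVP//B3LYP-D3(BJ)/def2-SVP in the gas phase, came out 0.8 kcal/mol too large, which counts as a hit. From one member to the other, the barrier in electronic energy above the separated molecules at ωB97M-V/def2-TZVP//B3LYP-D3(BJ)/def2-SVP in the gas phase of the methoxymethyl member lies 2.7 kcal/mol below that of the carbamoyl member.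

Next we look inside each transition state, one bond at a time. The group stands on C8. The bond to look at now is C8-O4. C8-O4 at the transition state of the methoxymethyl member, 2.14 Å, is shorter than that bond at the transition state of the carbamoyl member, 2.20 Å. Then we cross to the methylene end. C10-O4 at the transition state of the carbamoyl member, 1.98 Å, is shorter than that bond at the transition state of the methoxymethyl member, 2.06 Å. Within each member, the two carbon-oxygen distances can be compared directly: C10-O4 at the transition state of the carbamoyl member, 1.98 Å, is shorter than C8-O4, 2.20 Å, and C10-O4 at the transition state of the methoxymethyl member, 2.06 Å, is shorter than C8-O4, 2.14 Å.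

Turning to how far each bond has come, the bond orders are of Wiberg's kind, in the IAO basis, at B3LYP-D3(BJ)/def2-SVP. C8-O4 is further along than H4-O9 at the transition state of the carbamoyl member, and C10-O4 is further along than H4-O9 at the transition state of the carbamoyl member. At the transition state of the methoxymethyl member, C8-O4 is further along than H4-O9, and at the transition state of the methoxymethyl member, H4-O9 is less advanced than C10-O4. The two members are about the same in the O4-H4 distance, the O4-O5 distance, the share of its change in bond order that C10-O4 has made, the share of its change in bond order that C8-O4 has made, the share of its change in bond order that H4-O9 has made, the share of its change in bond order that O4-H4 has made and the share of its change in bond order that O4-O5 has made, all at the transition state. As for the position on the path, the transition state is early in both members. On the product side, the reaction energy in electronic energy between the separate, relaxed molecules of the two sides at ωB97M-V/def2-TZVP//B3LYP-D3(BJ)/def2-SVP in the gas phase for the carbamoyl member, -51.5 kcal/mol, and that for the methoxymethyl member, -51.4 kcal/mol, are about the same.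

One distance is left for us to compare, the one between the migrating proton and O9. H4-O9 at the transition state of the methoxymethyl member, 1.70 Å, is longer than that bond at the transition state of the carbamoyl member, 1.64 Å. Does the H4-O9 distance at the transition state go with the barrier in this pair?

In this pair the lower barrier in electronic energy above the separated molecules at ωB97M-V/def2-TZVP//B3LYP-D3(BJ)/def2-SVP in the gas phase goes with the longer H4-O9 distance at the transition state.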